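Question: for the step `COC(=O)[N-:9][N+:2](C)=[CH2:4].C[C:6]#[C:3]C(F)F>>COC(=O)[N:9]1[N:2](C)[CH2:4][C:3](C(F)F)=[C:6]1C`, how high is the barrier, and how far does that number differ from one level of theory to another?

Two bonds have to be made, C4-C3 and N9-C6, and the drawing shows none that breaks outright. C4-N2 drops to a single bond. The triple bond C3-C6 becomes a double bond. C4 is the methylene carbon on N2, which also bears a methyl group and the formal positive charge. N9 bears the methoxycarbonyl group and the formal negative charge. On the alkyne, C3 carries the difluoromethyl group and C6 a methyl group. The two nitrogens stay bonded to each other. The product holds a five-membered ring and carries no formal charges. The step drawn here, read from left to right, is a 1,3-dipolar cycloaddition of an azomethine imine to an alkyne.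

The saddle point and the minima on both sides were optimised at B3LYP-D3(BJ)/def2-SVP, and every other level here is a single point on those structures. How high is the barrier at the geometry's own level? What do the other levels give? How far does each stand from the first value?

Unless something else is named, an energy here is an electronic energy at B3LYP-D3(BJ)/def2-SVP in the gas phase and a barrier is counted from the complex of the two partners. For this step the calculation finds a barrier of 10.8 kcal/mol at B3LYP-D3(BJ)/def2-SVP in the gas phase, in electronic energy, above the complex of the two partners. The first single point yields a barrier of 10.5 kcal/mol at B3LYP-D3(BJ)/6-31G(d)//B3LYP-D3(BJ)/def2-SVP in the gas phase, in electronic energy, above the complex of the two partners. The second yields a barrier of 11.9 kcal/mol at B3LYP-D3(BJ)/def2-TZVP//B3LYP-D3(BJ)/def2-SVP in the gas phase, in electronic energy, above the complex of the two partners. A single point with another functional and another basis set yields a barrier of 13.0 kcal/mol at M06-2X/6-311+G(d,p)//B3LYP-D3(BJ)/def2-SVP in the gas phase, in electronic energy, above the complex of the two partners.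

How much energy does closing the ring release? The geometry's own level assigns the step a reaction energy of -56.8 kcal/mol at B3LYP-D3(BJ)/def2-SVP in the gas phase, in electronic energy, between the minima at the two ends of the path. The first single point assigns it a reaction energy of -56.0 kcal/mol at B3LYP-D3(BJ)/6-31G(d)//B3LYP-D3(BJ)/def2-SVP in the gas phase, in electronic energy, between the minima at the two ends of the path. The second assigns it a reaction energy of -50.2 kcal/mol at B3LYP-D3(BJ)/def2-TZVP//B3LYP-D3(BJ)/def2-SVP in the gas phase, in electronic energy, between the minima at the two ends of the path. The third assigns it a reaction energy of -55.8 kcal/mol at M06-2X/6-311+G(d,p)//B3LYP-D3(BJ)/def2-SVP in the gas phase, in electronic energy, between the minima at the two ends of the path.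

Now the shifts of the barrier, in the same sequence of levels. In electronic energy in the gas phase, the change from B3LYP-D3(BJ)/def2-SVP to B3LYP-D3(BJ)/6-31G(d)//B3LYP-D3(BJ)/def2-SVP moves the barrier, counted from the complex of the two partners, by 0.3 kcal/mol: the two values count as about the same. For the second single point, in electronic energy in the gas phase, the change from B3LYP-D3(BJ)/def2-SVP to B3LYP-D3(BJ)/def2-TZVP//B3LYP-D3(BJ)/def2-SVP raises the barrier, counted from the complex of the two partners, by 1.1 kcal/mol. For the third, in electronic energy in the gas phase, the change from B3LYP-D3(BJ)/def2-SVP to M06-2X/6-311+G(d,p)//B3LYP-D3(BJ)/def2-SVP raises the barrier, counted from the complex of the two partners, by 2.2 kcal/mol.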